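`C[C:8](C)=[CH2:10].N#Cc1cccc([C:1](=[O:2])[O:5][OH:9])c1>>C[C:8]1(C)[CH2:10][O:9]1.N#Cc1cccc([C:1]([OH:2])=[O:5])c1`

`C[C:8](F)=[CH2:10].N#Cc1cccc([C:1](=[O:2])[O:5][OH:9])c1>>C[C@:8]1(F)[CH2:10][O:9]1.N#Cc1cccc([C:1]([OH:2])=[O:5])c1`

Read from left to right, both reactions drawn here are of one class: each is an epoxidation of an alkene by a peracid (the Prilezhaev reaction).

The single change between the two structures is one group on C8: the methyl member carries a methyl group at the position where the fluoro member carries a fluorine atom. Each alkene also has a methyl group on C8 that is the same in both members, and C8 is doubly bonded to the terminal methylene carbon C10. The oxidant is the same molecule in both reactions, a benzene ring with a peracid group and, meta to it, a cyano group. In the peracid group, C1 is bonded to the ring, doubly bonded to O2 and singly bonded to O5; O5 is bonded to O9, and O9 carries H9. In both members, C10-O9 and C8-O9 form, O9-O5 breaks, O9-H9 breaks, and H9-O2 forms. C10-C8 drops to a single bond, C1-O2 drops to a single bond, and O5-C1 rises to a double bond. The changed group stands directly on C8, an atom that gains a bond to O9. Each alkene becomes an epoxide, a three-membered ring of two carbons and one oxygen: `CC1(C)CO1` in the methyl member and `C[C@]1(F)CO1` in the fluoro member. The peracid becomes the carboxylic acid `N#Cc1cccc(C(=O)O)c1` in both.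

At 1.0 kcal/mol or less a gap counts as too close to call; either member's barrier starts from the separated molecules; the geometries come from the gas phase for both media; the kind of energy and the level stay the same throughout: electronic energy, at B3LYP-D3(BJ)/def2-SVP. In the gas phase, the methyl member has a barrier of 8.1 kcal/mol and the fluoro member one of 11.0 kcal/mol: the two lie 2.9 kcal/mol apart, and the methyl member has the lower barrier. In a conductor-like polarizable continuum model of acetonitrile the barrier is 6.3 kcal/mol for the methyl member and 8.9 kcal/mol for the fluoro member; the methyl member's is the lower by 2.6 kcal/mol. Between the gas phase and the conductor-like model of acetonitrile the two barriers move by -1.8 kcal/mol (the methyl member) and -2.1 kcal/mol (the fluoro member); with its sign, as the fluoro member's barrier less the methyl member's, the gap reads +2.9 kcal/mol and then +2.6 kcal/mol: a move of 0.3 kcal/mol. With 539 pairs of 397 reactions of this class counted, by size, the median move is 1.7 kcal/mol for a barrier and 0.5 kcal/mol for a gap, and eight gaps of ten move by 1.3 kcal/mol or less; the order that is called in the gas phase, in 380 pairs, stands in the conductor-like model of acetonitrile in 320, is turned round in 3 and is too close to call in 57; this pair is among those counted. As for a further pair of this class, carry the gap over from the gas phase to the conductor-like model of acetonitrile unchanged and allow 1.3 kcal/mol, which covers eight cases of ten; a barrier by itself moves by 1.7 kcal/mol in the median, at least twice as far as a gap (0.5 kcal/mol); these numbers are on the change of medium alone, not on how true the continuum model is. For this pair the gap's move is 0.3 kcal/mol: within the 1.3 kcal/mol that covers eight cases of ten; the methyl member has the lower barrier in the gas phase and in the conductor-like model of acetonitrile alike: the order holds.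

How often such an estimate holds was counted on some computed cases of the class; for further cases it may hold less often.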